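A: Start with the groups on the reacting atoms. The step as drawn is `COC(=O)[C@:3]12[C@H](F)C[C@H:9]([CH:4]=[CH:6]1)[O:5][C:8]2=O>>COC(=O)[C:3]1=[CH:6][CH:4]=[CH:9]C[C@H]1F.O=[C:8]=[O:5]`. C3 is a quaternary bridgehead: it carries the ester group, stands next to the carbon bearing fluorine, and is bonded to the lactone carbonyl carbon C8. C8 is joined to O5, and O5 to the other bridgehead, C9, which also carries a ring methylene. The double bond C6-C4 links the two bridgeheads.

B: What kind of step is that?

A: As drawn, from left to right, this step is a retro-Diels-Alder loss of carbon dioxide from the bicyclic adduct of a 2-pyrone and an alkene.

B: Which bonds does the drawing change?

A: C3-C8 and C9-O5 break. C3-C6 and C4-C9 rise to double bonds, while C6-C4 drops to a single bond. O5-C8 rises to a double bond in the departing carbon dioxide.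

B: What would one expect from the structures alone?

A: The forecaster reasoned that a fragmentation with no intermediate should pass a single transition state on a one-stage path. It expected C9-O5 to change first because a polarized carbon-oxygen bond should be weaker than the carbon-carbon bond at the quaternary C3. The forecaster argued that the reverse cycloaddition should have an early transition state, so this fragmentation should have a late one. The forecaster judged that the barrier would come from breaking two single bonds in the bicycle.

B: Then let us follow the path. What conventions apply to the numbers?

A: The level is B3LYP-D3(BJ)/def2-SVP in the gas phase, the energies are given in electronic energy and a barrier is counted from the minimum at the reactant end of the path, unless something else is named. The bond orders are of Wiberg's kind, in the IAO basis.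

B: What do C3-C8 and C9-O5 measure near the reactant end?

A: 5% of the way along the stretch of the path in which the bonds change, the electronic energy at B3LYP-D3(BJ)/def2-SVP in the gas phase lies 7.0 kcal/mol above the minimum at the reactant end of the path; C3-C8 measures 1.57 Å (bond order 0.87), C9-O5 measures 1.64 Å (0.79).

B: Where does the transition state lie?

A: The transition state is reached at 49% of the stretch of the path in which the bonds change.

B: What do C3-C8 and C9-O5 measure there?

A: 49% of the way along the stretch of the path in which the bonds change, the electronic energy at B3LYP-D3(BJ)/def2-SVP in the gas phase lies 27.6 kcal/mol above the minimum at the reactant end of the path; C3-C8 measures 1.84 Å (bond order 0.55), C9-O5 measures 2.13 Å (0.29). C9-O5 is further along than C3-C8 at the transition state. The blind forecast that the transition state would be late does not hold: early or late is judged here by the bond orders: on average the two breaking bonds have come 53% of their way at the transition state (early under 40%, late over 60%), which makes it central; the place on the way, in per cent of the stretch, is a second measure.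

B: Do C9-O5 and C3-C8 change together or one after the other?

A: C9-O5 has made half of its change by 38% of the stretch of the path in which the bonds change, and C3-C8 has made half of its change by 56% of that stretch. On the sequence: the blind forecast that C9-O5 would change before C3-C8 along the path holds: along the path C9-O5 changes before C3-C8. The forecast that the path would run in one stage holds: along the path the bonds change in one stage.

B: How high is the barrier?

A: The calculation gives a barrier that comes to 34.1 kcal/mol in electronic energy above the minimum at the reactant end of the path at ωB97M-V/def2-TZVP//B3LYP-D3(BJ)/def2-SVP in the gas phase. Beside it stands a barrier that comes to 27.6 kcal/mol in electronic energy above the minimum at the reactant end of the path at B3LYP-D3(BJ)/def2-SVP in the gas phase. The blind forecast of 29.0 kcal/mol for the barrier in electronic energy above the minimum at the reactant end of the path at B3LYP-D3(BJ)/def2-SVP in the gas phase came out 1.4 kcal/mol too high, which counts as a hit.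

B: And C3-C8 and C9-O5 at the far side of the stretch?

A: 99% of the way along the stretch of the path in which the bonds change, the electronic energy at B3LYP-D3(BJ)/def2-SVP in the gas phase lies 5.3 kcal/mol above the minimum at the reactant end of the path; C3-C8 measures 2.41 Å (bond order 0.07), C9-O5 measures 2.48 Å (0.02). The path goes on beyond the point at 99% of that stretch: the energy there is still 20.1 kcal/mol above the minimum at the product end of the path. The step has a reaction energy of -14.8 kcal/mol in electronic energy between the minima at the two ends of the path at B3LYP-D3(BJ)/def2-SVP in the gas phase.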